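What could the forecaster see, and what not? It saw the drawn structures, the list of bonds that change, and what was asked. It saw no number. I take the same view before I look at anything else.

The reactants are `[H]/[O+]=[N:7]\[N:2](C(C)(C)C)[O-:1]` and `[H][H]`. The product is `CC(C)(C)[N:2]([OH:1])[NH:7]O`. I read the drawing. O1 carries a formal negative charge and is bonded to N2. N2 bears the tert-butyl group and is bonded to N7. N7 is drawn with a double bond to a protonated oxygen that carries the formal positive charge. In the product every atom is drawn neutral. Three bonds matter as drawn. O1-Ha forms. N7-Hb forms. Ha-Hb breaks. The reacting atoms O1, N2, N7, Hb and Ha make a ring of five atoms at the saddle point.

Now the forecast. The forecaster reasoned that the reactant holds a base at O1 and an electrophile at N7. It pictured Ha going to O1 as a proton, and it pictured Hb going to N7 with its electron pair. The forecaster argued that this polarised splitting should cost less than a nonpolar addition of dihydrogen to a double bond. It also held that breaking the hydrogen-hydrogen bond and reorganising the conjugated system would still cost real energy. From that balance it guessed its barrier. For the geometry, the forecaster expected Ha-Hb to be stretched but not yet broken. It expected O1-Ha to be still long. The forecaster judged that bond making and bond breaking would stand at about the same stage, and it expected a central transition state.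

I commit to that picture and turn to the calculation. Geometry comes before energy. The calculation gives, for the saddle point, lengths of 1.34 Å for O1-Ha and 1.51 Å for N7-Hb and 1.01 Å for Ha-Hb at the transition state.

Next I ask how much bond there is in each contact. A word on the quantities: the charges are IAO charges and the bond orders are of Wiberg's kind, in the IAO basis, at B3LYP-D3(BJ)/def2-SVP on the data set's geometries. The calculation gives Ha-Hb with a bond order of 0.46 at the transition state. For the two new bonds, the bond order of O1-Ha at the transition state, 0.43, and that of N7-Hb, 0.41, are about the same. On how far each has come: O1-Ha stands at 50% of its change in bond order at the transition state, and Ha-Hb stands at 54% of its change in bond order. For the set of three, on average the three forming and breaking bonds stand at 50% of their change in bond order.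

I check the polarised splitting against the charges. The calculation gives Ha with a charge of 0.11 e and Hb with a charge of -0.03 e. The two receiving atoms show O1 with a charge of -0.41 e and N7 with a charge of 0.00 e.

Now I need energies. The convention: barriers are counted from the separate reactants, each as the data set optimised it on its own; unless something else is named they are given in electronic energy, in the gas phase, at B3LYP-D3/TZVP. The energies are the RGD1 data set's own, at B3LYP-D3/TZVP; the set assigned the saddle point to this reaction with a trained classifier and reports no path followed from it at a DFT level; bond orders and charges are ours, at B3LYP-D3(BJ)/def2-SVP on the data set's geometries. The calculation gives a barrier of 49.0 kcal/mol in electronic energy at B3LYP-D3/TZVP in the gas phase (above the separate reactants, each as the data set optimised it on its own). For the balance of the two sides it gives a reaction energy of -9.0 kcal/mol in electronic energy at B3LYP-D3/TZVP in the gas phase (between the molecules of the two sides, each as the data set optimised it on its own). For the way back it gives a 57.9 kcal/mol reverse barrier in electronic energy at B3LYP-D3/TZVP in the gas phase (above the product as the data set optimised it on its own).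

Now the verdicts, one at a time. On the position of the saddle point: the blind forecast that the transition state would be central holds: the saddle point is central. On the new bond to oxygen: the blind forecast of 1.30 Å for O1-Ha at the transition state came out 0.04 Å too short, which counts as a hit. On the breaking bond: the forecast of 1.05 Å for Ha-Hb came out 0.04 Å too long, which counts as a hit. On the height: the blind forecast of 36.0 kcal/mol for the barrier in electronic energy at B3LYP-D3/TZVP in the gas phase (above the separate reactants, each as the data set optimised it on its own) came out 13.0 kcal/mol too low.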